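How does this reaction run, from the two starting molecules to the ring: `CC[N:9]=[N+:2]=[N-:6].COC(=O)CC[C:8]#[CH:5]>>CC[n:9]1[n:2][n:6][c:8](CCC(=O)OC)[cH:5]1`?

Let us take it slowly and begin at the reactant end, with the two partners as drawn. One partner is `CC[N:9]=[N+:2]=[N-:6]`. An ethyl group sits on N9, N9 is double-bonded to N2, and N2 is double-bonded to N6; N2 has a formal plus charge and N6 a formal minus charge. The other partner is `COC(=O)CC[C:8]#[CH:5]`. Its C5 and C8 share a triple bond; C5 bears a hydrogen, and C8 bears a chain of two methylene carbons that ends in the ester group.

The step drawn here, read from left to right, is a 1,3-dipolar cycloaddition of an azide to an alkyne.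

Now compare this with the right-hand side. The product `CC[n:9]1[n:2][n:6][c:8](CCC(=O)OC)[cH:5]1` has a ring of five atoms. Going round that ring from N9, one meets N2, N6, C8 and C5, and C5 is bonded back to N9. Two bonds form: N9-C5 and N6-C8. The ethyl group stays on N9, the hydrogen stays on C5, and the chain with the ester group stays on C8. The formal charges on N2 and N6 are gone as drawn. C5-C8, a triple bond in the alkyne, is a ring bond in the product. Each end of the chain of three nitrogens is thus joined to one end of the triple bond.

To follow these atoms along the path we need two conventions. What follows is electronic energy at B3LYP-D3(BJ)/def2-SVP in the gas phase, with each barrier counted from the complex of the two partners, wherever nothing else is named. By bond order is meant the Wiberg bond order in the IAO basis.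

Start with the gap between N9 and C5 and the gap between N6 and C8. 25% of the way along the stretch of the path in which the bonds change, the electronic energy at B3LYP-D3(BJ)/def2-SVP in the gas phase lies 20.8 kcal/mol above the complex of the two partners; N9-C5 measures 2.18 Å (bond order 0.26), N6-C8 measures 2.28 Å (0.24).

Keep your eye on N9, C5, N6 and C8. Where does the transition state lie? The transition state is reached at 29% of the stretch of the path in which the bonds change. How high is it? The climb to it comes out as a 21.0 kcal/mol barrier above the complex of the two partners, in electronic energy at B3LYP-D3(BJ)/def2-SVP in the gas phase. Beside it stands a 24.0 kcal/mol barrier above the complex of the two partners, in electronic energy at ωB97M-V/def2-TZVP//B3LYP-D3(BJ)/def2-SVP in the gas phase.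

And how far have the bond changes come at that saddle point? Judged by how far the bond changes have come at the transition state, 22% on average (under 40% early, over 60% late), the transition state is early; the per cent of the stretch says where it lies on the way, which is another measure. The path has a single stage.

Follow the path on from the saddle point, and look once more at N9-C5 and N6-C8, the two new bonds. 99% of the way along the stretch of the path in which the bonds change, the electronic energy at B3LYP-D3(BJ)/def2-SVP in the gas phase lies 56.3 kcal/mol below the complex of the two partners; N9-C5 measures 1.41 Å (bond order 1.20), N6-C8 measures 1.41 Å (1.24). From the point at 99% of that stretch the energy has 11.1 kcal/mol yet to fall to the minimum at the product end of the path. The calculation gives a reaction energy of -67.4 kcal/mol between the minima at the two ends of the path, in electronic energy at B3LYP-D3(BJ)/def2-SVP in the gas phase.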